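In the reactant `CCC[C:4]([CH2:9][CH2:5][CH:8]=[CH2:1])=[CH2:7]`, C4 carries a propyl group, the one alkyl branch on the open chain of six carbons C7, C4, C9, C5, C8 and C1. C7 and C1 are terminal methylene carbons, C9 and C5 are methylene carbons inside the chain, C8 bears one hydrogen, and C4 bears none. The product is `CCC[C:4](=[CH2:9])[CH2:7][CH2:1][CH:8]=[CH2:5]`, and the reaction as drawn is `CCC[C:4]([CH2:9][CH2:5][CH:8]=[CH2:1])=[CH2:7]>>CCC[C:4](=[CH2:9])[CH2:7][CH2:1][CH:8]=[CH2:5]`. As drawn, from left to right, this step is a Cope rearrangement.

Both molecules are open-chain hydrocarbons of nine carbon atoms, each with two carbon-carbon double bonds, and read without labels they have one and the same constitution: the labels alone tell the two sides apart. In the reactant, C4-C7 is the double bond at the branched end of the chain and C1-C8 is the double bond at the unbranched end. Between them lie the two methylene carbons C9 and C5, joined by a single bond.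

One bond forms and one breaks. C1-C7 forms, joining the two terminal methylene carbons of the reactant, and C5-C9 breaks, cutting the link between the two inner methylene carbons. C8-C5 rises to a double bond and C9-C4 rises to a double bond, while C1-C8 drops to a single bond and C4-C7 drops to a single bond. At the saddle point the six reacting atoms form a ring with the shape of a boat. What is new in the product is the single bond C1-C7 inside the chain, with C9 and C5 as its terminal methylene carbons, C9 on the propyl-bearing C4 and C5 on C8.

On geometries from B3LYP-D3(BJ)/def2-SVP throughout: electronic energies in the gas phase, with barriers from the reactant at its lowest located minimum. Between B3LYP-D3(BJ)/def2-SVP and ωB97M-V/def2-TZVP this step's barrier moves by +6.4 kcal/mol: from 38.6 kcal/mol to 45.0 kcal/mol. In its class, 506 steps computed alike, the same change comes to +7.2 kcal/mol in the median and to between +5.5 kcal/mol and +9.3 kcal/mol in eight of ten: this step lies inside that span. What to allow for on a next step of this class computed alike: 2.1 kcal/mol around the barrier at B3LYP-D3(BJ)/def2-SVP with the class's median added, as in eight of ten or more of these steps. Held against this step: the sum, 45.8 kcal/mol, lies 0.8 kcal/mol from the barrier at ωB97M-V/def2-TZVP, 45.0 kcal/mol: inside the allowance.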